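`C[C@H](C(F)(F)F)[CH:1]=[O+:4][BH3-:6]`

C1 is a carbonyl carbon with one hydrogen of its own, and its neighbour is a stereocentre bearing a methyl group and a trifluoromethyl group. Its oxygen, O4, carries a formal positive charge and is bound to B6, a boron with a formal negative charge and three hydrogens, H6 among them. The step as drawn is `C[C@H](C(F)(F)F)[CH:1]=[O+:4][BH3-:6]>>C[C@H](C(F)(F)F)[CH2:1][O:4][BH2:6]`. The step drawn here, read from left to right, is a hydride shift from boron to carbon in the Lewis adduct of a borane and a carbonyl compound.

What has to change? The B6-H6 bond breaks, the H6-C1 bond forms in the same step, and C1-O4 drops to a single bond. How high should that climb be? The forecaster reasoned that coordination of O4 to boron would polarise the carbonyl and make C1 electrophilic. It reasoned that the trifluoromethyl group would pull electron density from C1 and bring the barrier down somewhat. And what should the step release? The forecaster reasoned that the neutral product and its strong boron-oxygen bond would make the step release energy. It expected the relief of charge separation in the adduct to add to that.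

Which number, though, is meant by the barrier? The level is ωB97M-V/def2-TZVP//B3LYP-D3(BJ)/def2-SVP in the gas phase and the energies are given in electronic energy, unless something else is named; a barrier is counted from the reactant at its lowest located minimum. The calculation finds a 13.2 kcal/mol barrier in electronic energy above the reactant at its lowest located minimum at ωB97M-V/def2-TZVP//B3LYP-D3(BJ)/def2-SVP in the gas phase. The blind forecast of 12.0 kcal/mol for the barrier in electronic energy above the reactant at its lowest located minimum at ωB97M-V/def2-TZVP//B3LYP-D3(BJ)/def2-SVP in the gas phase was 1.2 kcal/mol too low, which counts as a hit.

Does that figure depend on the method applied to the same geometries? With the saddle point and the minima on both sides kept as optimised at B3LYP-D3(BJ)/def2-SVP, the barrier in electronic energy above the reactant at its lowest located minimum in the gas phase comes to 14.9 kcal/mol at B3LYP-D3(BJ)/def2-SVP, 13.3 kcal/mol at M06-2X/def2-TZVP, 12.6 kcal/mol at PBE0-D3(BJ)/def2-TZVP, 13.5 kcal/mol at ωB97X-D/def2-TZVP and 13.2 kcal/mol at ωB97M-V/def2-TZVP. How large is each move away from the level of the geometries? Set against B3LYP-D3(BJ)/def2-SVP, M06-2X/def2-TZVP//B3LYP-D3(BJ)/def2-SVP lowers the barrier, counted from the reactant at its lowest located minimum, by 1.6 kcal/mol, both in electronic energy in the gas phase. Next, set against B3LYP-D3(BJ)/def2-SVP, PBE0-D3(BJ)/def2-TZVP//B3LYP-D3(BJ)/def2-SVP lowers the barrier, counted from the reactant at its lowest located minimum, by 2.3 kcal/mol, both in electronic energy in the gas phase. Last of the three, set against B3LYP-D3(BJ)/def2-SVP, ωB97X-D/def2-TZVP//B3LYP-D3(BJ)/def2-SVP lowers the barrier, counted from the reactant at its lowest located minimum, by 1.4 kcal/mol, both in electronic energy in the gas phase.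

Does the surrounding medium count for anything? Going from the gas phase to a conductor-like polarizable continuum model of acetonitrile at B3LYP-D3(BJ)/def2-SVP, in electronic energy, raises the barrier, counted from the reactant at its lowest located minimum, by 3.8 kcal/mol. With the other model of the same solvent, going from the gas phase to the SMD (solvation model based on density) continuum model of acetonitrile at B3LYP-D3(BJ)/def2-SVP, in electronic energy, raises the barrier, counted from the reactant at its lowest located minimum, by 4.3 kcal/mol. For the second solvent, going from the gas phase to a conductor-like polarizable continuum model of toluene at B3LYP-D3(BJ)/def2-SVP, in electronic energy, raises the barrier, counted from the reactant at its lowest located minimum, by 2.1 kcal/mol. Beside it, going from the gas phase to the SMD (solvation model based on density) continuum model of toluene at B3LYP-D3(BJ)/def2-SVP, in electronic energy, raises the barrier, counted from the reactant at its lowest located minimum, by 1.8 kcal/mol.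

Where, then, does the step lead? The path ends with a -41.4 kcal/mol reaction energy in electronic energy between the minima at the two ends of the path at B3LYP-D3(BJ)/def2-SVP in the gas phase. Next stands a -42.3 kcal/mol reaction energy in electronic energy between the minima at the two ends of the path at ωB97M-V/def2-TZVP//B3LYP-D3(BJ)/def2-SVP in the gas phase. The calculation also has a -42.3 kcal/mol reaction energy in electronic energy between the separate, relaxed molecules of the two sides at ωB97M-V/def2-TZVP//B3LYP-D3(BJ)/def2-SVP in the gas phase. The blind forecast of -32.0 kcal/mol for the reaction energy in electronic energy between the separate, relaxed molecules of the two sides at ωB97M-V/def2-TZVP//B3LYP-D3(BJ)/def2-SVP in the gas phase was 10.3 kcal/mol too high.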